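As drawn, no bond joins the two molecules at the reactant end of the path. The reaction reads `CC[N+:3](=[CH2:2])[O-:5].Cl[C:1]#[CH:8]>>CC[N:3]1[CH2:2][CH:8]=[C:1](Cl)[O:5]1`. The step drawn here, read from left to right, is a 1,3-dipolar cycloaddition of a nitrone to an alkyne. The nitrone holds a chain of three atoms: the methylene carbon C2 is double-bonded to N3, and N3 is single-bonded to O5. N3 also bears the ethyl group and a formal positive charge, while O5 bears a formal negative charge. The alkyne has a triple bond between C1 and C8; C1 bears the chlorine and C8 bears the hydrogen. The labels give the reading of the drawing: C2 and O5 are the two ends of the chain, and C8 and C1 are the two carbons of the alkyne. Two bonds form, C2-C8 and O5-C1. C2-N3 drops to a single bond. The product `CC[N:3]1[CH2:2][CH:8]=[C:1](Cl)[O:5]1` holds a ring of five atoms. In that ring, N3 stays bonded to O5 and keeps the ethyl group, the chlorine stays on C1, and a double bond joins C1 and C8. The drawn product carries no formal charges.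

What the drawings leave open is the energy along the path and the position of its transition state. Unless the sentence names something else, read every energy as electronic energy at B3LYP-D3(BJ)/def2-SVP in the gas phase and every barrier as measured from the complex of the two partners. The bond orders are of Wiberg's kind, in the IAO basis and the charges are IAO charges. Where do C2 and C8, and O5 and C1, stand on the climb to the transition state? At 25% of the stretch of the path in which the bonds change, the electronic energy at B3LYP-D3(BJ)/def2-SVP in the gas phase is 10.8 kcal/mol above the complex of the two partners, with C2-C8 at 2.37 Å (bond order 0.19), O5-C1 at 2.25 Å (0.18). Where does the transition state lie on the way? 37% of the stretch of the path in which the bonds change lies before the transition state. Judged by how far the bond changes have come at the transition state, 29% on average (under 40% early, over 60% late), the transition state is early; the per cent of the stretch says where it lies on the way, which is another measure. The path runs in one stage. The reacting atoms at the transition state form a ring of five atoms. How high does this saddle point stand? The calculation gives a 12.2 kcal/mol barrier in electronic energy above the complex of the two partners at B3LYP-D3(BJ)/def2-SVP in the gas phase. Recomputed on the same geometry, the saddle point carries a 15.3 kcal/mol barrier in electronic energy above the complex of the two partners at ωB97M-V/def2-TZVP//B3LYP-D3(BJ)/def2-SVP in the gas phase.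

Past the transition state, how do C2 and C8, and O5 and C1, stand? At 96% of the stretch of the path in which the bonds change, the electronic energy at B3LYP-D3(BJ)/def2-SVP in the gas phase is 39.4 kcal/mol below the complex of the two partners, with C2-C8 at 1.59 Å (bond order 0.96), O5-C1 at 1.47 Å (0.96). The point at 96% of that stretch is not the path's end: its energy stands 10.6 kcal/mol above the minimum at the product end of the path. The step has a reaction energy that comes to -50.0 kcal/mol in electronic energy between the minima at the two ends of the path at B3LYP-D3(BJ)/def2-SVP in the gas phase.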